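I start with the drawing: `COC[C:4]#[N+:6][CH2-:2].COC(=O)[C:8]#[N:5]>>COC[C:4]1=[N:6][CH2:2][N:5]=[C:8]1C(=O)OC`. Left partner. C4 carries a methoxymethyl group, and a triple link joins C4 to N6. N6 sits between C4 and C2, and C2 is a methylene end with nothing else on it. The reacting chain of this partner reads C4, N6, C2. Right partner. C8 carries the ester group, and a triple link joins C8 to N5. N5 is a bare terminal nitrogen. So each partner offers two ends: C4 and C2 on one side, C8 and N5 on the other.

Now the product side. I count the ring atoms and get a five-membered ring. The labels say which ends meet. C4 meets C8, and C2 meets N5. Two bonds form, C4-C8 and C2-N5. C8-N5 and C4-N6 each stand as a triple bond on the left and as a double bond on the right. The ester group stays on C8, and the methoxymethyl group stays on C4.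

As drawn, from left to right, this step is a 1,3-dipolar cycloaddition of a nitrile ylide to a cyano group.

I commit to following this path from the reactant end. I need one convention for the energies and one for the bonds. Unless the sentence names something else, read every energy as electronic energy at B3LYP-D3(BJ)/def2-SVP in the gas phase and every barrier as measured from the complex of the two partners. By bond order is meant the Wiberg bond order in the IAO basis. I look at the pair C4 and C8 and at the pair C2 and N5. 1% into the stretch of the path in which the bonds change, the electronic energy at B3LYP-D3(BJ)/def2-SVP in the gas phase stands at 4.1 kcal/mol above the complex of the two partners; C4-C8 is 2.64 Å long (bond order 0.06), C2-N5 is 2.85 Å long (0.05).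

Where does the transition state lie? The transition state comes at 40% of the stretch of the path in which the bonds change. How high is the barrier? The calculation gives a barrier of 8.6 kcal/mol above the complex of the two partners, in electronic energy at B3LYP-D3(BJ)/def2-SVP in the gas phase. Beside it stands a barrier of 9.7 kcal/mol above the complex of the two partners, in electronic energy at ωB97M-V/def2-TZVP//B3LYP-D3(BJ)/def2-SVP in the gas phase. How far have the two forming bonds come at that saddle point? Early or late is judged here by the bond orders: on average the two forming bonds have come 23% of their way at the transition state (early under 40%, late over 60%), which makes it early; the place on the way, in per cent of the stretch, is a second measure. The path has a single stage.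

I return to C4-C8 and C2-N5. 99% into the stretch of the path in which the bonds change, the electronic energy at B3LYP-D3(BJ)/def2-SVP in the gas phase stands at 46.0 kcal/mol below the complex of the two partners; C4-C8 is 1.57 Å long (bond order 0.98), C2-N5 is 1.52 Å long (0.97). The path goes on beyond the point at 99% of that stretch: the energy there is still 9.9 kcal/mol above the minimum at the product end of the path. The step comes out with a reaction energy of -55.9 kcal/mol between the minima at the two ends of the path, in electronic energy at B3LYP-D3(BJ)/def2-SVP in the gas phase.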